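I read the groups off the drawing: `C1CC([c:10]2[n:7][n:6][cH:2][n:5][n:4]2)C1.[CH:11]#[CH:1]>>C1CC([C@:10]23[N:7]=[N:6][C@H:2]([N:5]=[N:4]2)[CH:11]=[CH:1]3)C1`. C10 carries the cyclobutyl group. C2 carries only a hydrogen. C11 and C1 each carry a hydrogen too. The ring holds four nitrogens and two carbons, and it is six-membered. Two bonds must form: C2-C11 and C10-C1. N5-N4 rises to a double bond, and so does N6-N7. As drawn, from left to right, this step is a Diels-Alder reaction of an azine with an alkyne.

How high should the climb be? The forecaster reasoned that acetylene would be a poor partner, with no donor group to raise its filled orbital. It reasoned that the cyclobutyl group should slightly raise the empty orbital of the ring and should nudge the barrier upward. The forecaster thought that losing the ring's stabilisation would cost energy as well. And where should the step end? The forecaster argued that two strong carbon-carbon sigma bonds would be gained against one alkyne pi bond and the pi system of the ring. It judged the ring's stabilisation to be weak, so the loss should stay modest. The adduct should lie clearly below the separated molecules.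

Now I need a number. The setting, unless another is named: electronic energy, ωB97M-V/def2-TZVP//B3LYP-D3(BJ)/def2-SVP, the gas phase, with a barrier measured from the separated molecules. The calculation finds a barrier of 17.2 kcal/mol above the separated molecules, in electronic energy at ωB97M-V/def2-TZVP//B3LYP-D3(BJ)/def2-SVP in the gas phase. The blind forecast of 22.0 kcal/mol for the barrier in electronic energy above the separated molecules at ωB97M-V/def2-TZVP//B3LYP-D3(BJ)/def2-SVP in the gas phase came out 4.8 kcal/mol too high.

Next I add the zero-point term. Zero-point energy is the vibrational energy a molecule keeps even at absolute zero. With it I reach a barrier of 18.4 kcal/mol above the separated molecules, in electronic energy with zero-point energy at ωB97M-V/def2-TZVP//B3LYP-D3(BJ)/def2-SVP in the gas phase. Enthalpy is my next stop. The barrier, counted from the separated molecules, moves by 0.0 kcal/mol when enthalpy takes the place of electronic energy at B3LYP-D3(BJ)/def2-SVP in the gas phase: the two values count as about the same. Free energy is the stop after that. I land on a barrier of 29.4 kcal/mol above the separated molecules, in free energy (harmonic, 1 atm) at ωB97M-V/def2-TZVP//B3LYP-D3(BJ)/def2-SVP in the gas phase. The barrier, counted from the separated molecules, rises by 12.2 kcal/mol when free energy (harmonic, 1 atm) takes the place of electronic energy at B3LYP-D3(BJ)/def2-SVP in the gas phase. I swap the low modes for Grimme's treatment. That leaves a barrier of 29.2 kcal/mol above the separated molecules, in free energy (low modes after Grimme, 1 atm) at ωB97M-V/def2-TZVP//B3LYP-D3(BJ)/def2-SVP in the gas phase. I change the standard state now. The harmonic route lands at a barrier of 27.5 kcal/mol above the separated molecules, in free energy (harmonic, 1 M) at ωB97M-V/def2-TZVP//B3LYP-D3(BJ)/def2-SVP in the gas phase. The low-mode route lands at a barrier of 27.3 kcal/mol above the separated molecules, in free energy (low modes after Grimme, 1 M) at ωB97M-V/def2-TZVP//B3LYP-D3(BJ)/def2-SVP in the gas phase.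

Now I turn to where the step leads. The path ends with a reaction energy that comes to -36.6 kcal/mol between the minima at the two ends of the path, in electronic energy at ωB97M-V/def2-TZVP//B3LYP-D3(BJ)/def2-SVP in the gas phase. The geometry level shows a reaction energy that comes to -36.4 kcal/mol between the minima at the two ends of the path, in electronic energy at B3LYP-D3(BJ)/def2-SVP in the gas phase. The separated species have a reaction energy that comes to -40.5 kcal/mol between the separate, relaxed molecules of the two sides, in electronic energy at ωB97M-V/def2-TZVP//B3LYP-D3(BJ)/def2-SVP in the gas phase. The blind forecast of -25.0 kcal/mol for the reaction energy in electronic energy between the separate, relaxed molecules of the two sides at ωB97M-V/def2-TZVP//B3LYP-D3(BJ)/def2-SVP in the gas phase came out 15.5 kcal/mol too high.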